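`CC[CH:4]=[N+:5]=[N-:9].CS[CH:7]=[CH2:1]`

Two bonds have to be made here: C4-C1 forms and N9-C7 forms, and no bond is broken outright. The diazo compound `CC[CH:4]=[N+:5]=[N-:9]` offers its carbon C4 and its end nitrogen N9, and the vinyl sulfide `CS[CH:7]=[CH2:1]` offers the two alkene carbons, C1 being the methylene end and C7 the carbon that carries the methylthio group. C1-C7 drops to a single bond and C4-N5 drops to a single bond, which leaves the ring compound `CC[C@H]1C[C@H](SC)N=N1`. At the transition state the reacting atoms form a ring of five atoms.

How high is the climb to that saddle point? And does the answer depend on what kind of energy is quoted, and on where the count begins?

A convention comes before any energy: the level is ωB97M-V/def2-TZVP//B3LYP-D3(BJ)/def2-SVP in the gas phase and the energies are given in electronic energy, unless something else is named; a barrier is counted from the separated molecules. On that footing the saddle point stands as a 12.8 kcal/mol barrier in electronic energy above the separated molecules at ωB97M-V/def2-TZVP//B3LYP-D3(BJ)/def2-SVP in the gas phase.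

Now the kind of energy. Zero-point energy is the vibrational energy that a molecule keeps even in its quietest state, so every structure on the path carries its own share of it. With it included, the calculation gives a 14.5 kcal/mol barrier in electronic energy with zero-point energy above the separated molecules at ωB97M-V/def2-TZVP//B3LYP-D3(BJ)/def2-SVP in the gas phase. The next kind is enthalpy, and there the same saddle point appears as a 13.7 kcal/mol barrier in enthalpy above the separated molecules at ωB97M-V/def2-TZVP//B3LYP-D3(BJ)/def2-SVP in the gas phase. Then comes free energy, where the step shows a 27.5 kcal/mol barrier in free energy (harmonic, 1 atm) above the separated molecules at ωB97M-V/def2-TZVP//B3LYP-D3(BJ)/def2-SVP in the gas phase. What happens if the low modes are handled after Grimme? That treatment yields a 27.6 kcal/mol barrier in free energy (low modes after Grimme, 1 atm) above the separated molecules at ωB97M-V/def2-TZVP//B3LYP-D3(BJ)/def2-SVP in the gas phase. The standard state is the remaining choice, and with it changed the result is a 25.7 kcal/mol barrier in free energy (low modes after Grimme, 1 M) above the separated molecules at ωB97M-V/def2-TZVP//B3LYP-D3(BJ)/def2-SVP in the gas phase.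

Now the starting point of the count. The two partners can meet in a complex ahead of the saddle point, and that complex is a zero of its own. Counted from it, the computed climb is a 17.0 kcal/mol barrier in electronic energy above the complex of the two partners at ωB97M-V/def2-TZVP//B3LYP-D3(BJ)/def2-SVP in the gas phase. In free energy the same zero leads to a 20.1 kcal/mol barrier in free energy (low modes after Grimme, 1 M) above the complex of the two partners at ωB97M-V/def2-TZVP//B3LYP-D3(BJ)/def2-SVP in the gas phase. How far apart do the two zeros lie at the level of the geometry itself? There, counted from the complex of the two partners the barrier in electronic energy at B3LYP-D3(BJ)/def2-SVP in the gas phase is 5.9 kcal/mol higher than counted from the separated molecules. The depth of the complex is no sharp number here: in a double-zeta basis close partners borrow each other's basis functions, and that lowers both the complex and the transition state by a few kcal/mol against the separated molecules.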